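Note to self, reading the groups off the drawing of `[H]/N=[N:9]/[C:3](=C)/[C:5](N)=[N:8]/C>>[H]/N=[N:9]/[N:8](C)[C:5](N)=[C:3]=C`: C3 bears a terminal methylene group on a double bond and, through N9, a diazenyl group whose outer nitrogen has one hydrogen, C5 bears an amino group, and N8 bears a methyl group. A nitrogen-nitrogen bond forms, a carbon-nitrogen bond breaks, a carbon-carbon single bond becomes a double bond and a carbon-nitrogen double bond becomes a single bond: this pattern the step shares with the other members of its class, steps that start from one molecule, all from a public data set, all recomputed alike. Membership goes by the changing bonds and by which of them share an atom, not by what else the molecule bears; the largest member has 9 non-hydrogen atoms. The reactant is an open chain with no ring in the drawing, and C5-C3 is a single bond between two doubly bonded carbons. C5 is the carbon with the double bond to N8. The diazenyl group comes off C3 and ends up on N8: C3-N9 breaks and N9-N8 forms in the same step. C5-C3 rises to a double bond and C5-N8 drops to a single bond. At the saddle point the reacting atoms C3, C5, N8 and N9 form a ring of four atoms. The product is again an open chain. Its new nitrogen-nitrogen bond gives N8 three single bonds, to the methyl group, to C5 and to N9. C3 now bears no nitrogen and stands between two carbon-carbon double bonds, which makes an allene unit. Geometries from B3LYP-D3(BJ)/def2-SVP; on them electronic energies in the gas phase, barriers from the minimum at the reactant end of the path. -0.6 kcal/mol: by so much this step's barrier moves from M06-2X/def2-TZVP, 84.6 kcal/mol, to ωB97M-V/def2-TZVP, 84.0 kcal/mol. Over 67 steps of the class, computed alike, that change has a median of -1.4 kcal/mol; its middle eight tenths run from -2.2 kcal/mol to -0.8 kcal/mol: this step lies over the upper end of that span. For a next step computed alike expect the barrier at ωB97M-V/def2-TZVP within 0.8 kcal/mol of its barrier at M06-2X/def2-TZVP plus the class's median: of the steps counted, eight of ten or more bear that out. With nothing added this step's barriers at M06-2X/def2-TZVP and at ωB97M-V/def2-TZVP lie 0.6 kcal/mol apart; with the median added the sum reads 83.2 kcal/mol and misses by 0.8 kcal/mol: within the allowance; on this step the median added makes the miss larger, not smaller; the allowance is the longer of the span's two sides from the median, so a step beyond the end nearer the median can still lie within the allowance. This step is itself among the 67 steps counted.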